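What happens in the step `C1NC(=Nc2cc(c(N(C[CH:4]=[CH2:2])C(c3ccc(N=C4NCCN4)cc3)=O)[c:6]c2)F)NC1>>N1CCNC1=Nc1cc(c2N(C[CH:4][CH2:2][c:6]2c1)C(=O)c1ccc(N=C2NCCN2)cc1)F`, and how high is its barrier? The radical carbon C6 belongs to an aryl ring and sits next to the ring carbon that bears the amide nitrogen. The other neighbour of that nitrogen-bearing carbon carries fluorine. The position opposite the amide nitrogen carries a nitrogen double-bonded to the carbon of a five-membered ring, and that ring holds two further nitrogens. The amide nitrogen also carries the carbonyl group, with a second aryl ring bearing the same substituent, and an allyl group. A methylene group of the allyl links the nitrogen to C4, and C4 is double-bonded to the terminal carbon C2. The drawing shows a closure of a six-membered ring by an aryl radical on an allyl group. C2-C6 is the one bond that forms, and none breaks as drawn. C2-C4 turns into a single bond, and the product carries its radical centre on C4. How far apart are C2 and C6 at the transition state, and what has become of C2-C4 there? The saddle point shows C2-C6 at 2.33 Å at the saddle point and a C2-C4 distance of 1.35 Å at the saddle point. For comparison, the reactant has C2-C4 at 1.32 Å at the path's reactant end. The product has a C2-C4 distance of 1.49 Å at the product end of the path beside a C2-C6 length of 1.51 Å at the path's product end. What, then, does the ring closure cost, and what energy separates reactant and product? The neural network potential OrbMol v2 supplied both geometries and energies. Throughout, the scale is gas-phase electronic energy, from the minimum at the start of the path. The calculation assigns this step a barrier that comes to 5.1 kcal/mol. For the step as a whole, it has a reaction energy of -37.7 kcal/mol between the two end minima. The path started from one initial conformer. The potential approximates ωB97M-V in def2-TZVPD.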